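This step starts from an allene with two groups on one end carbon: `C=[C:5]=[C:3]([C:9](=O)NC)[NH2:6]>>C=[C:5]([C:9](=O)NC)[C-:3]=[NH2+:6]`. The steps of its class are taken from two public data sets and computed anew: those in which the same pattern of bonds between the same elements forms, breaks and changes in order.

The reactant is three carbons in a row joined by two double bonds. One end is a plain methylene carbon, the middle is C5, and the other end is C3. C5 carries nothing beyond its two neighbours. C3 holds both substituents: an amino group, whose nitrogen is N6, and the carbonyl carbon C9 of an amide. C9 bears its oxygen and a nitrogen with one hydrogen and one methyl group. As drawn, the molecule has no formal charges and no ring.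

Four bonds change, all among C3, C5, C9 and N6. C9 leaves C3, so C9-C3 breaks. C9 lands on the neighbouring carbon, and C9-C5 is the new bond. C3-C5 drops to a single bond, and C3-N6 rises to a double bond. At the saddle point, three of these four atoms, C3, C5 and C9, form a ring, and C3-N6 lies outside it.

In the product the allene unit is gone. C5 now bears the amide carbon C9 and stays double bonded to the methylene carbon. C3 has two neighbours, C5 and N6, and a formal negative charge. N6, with its two hydrogens, carries a formal positive charge.

The geometries come from B3LYP-D3(BJ)/def2-SVP; the barriers, electronic energies in the gas phase, count from the minimum at the reactant end of the path. +0.1 kcal/mol: by so much this step's barrier moves from B3LYP/def2-SVP, 55.6 kcal/mol, to B3LYP-D3(BJ)/def2-SVP, 55.7 kcal/mol. Over 116 steps of the class, computed alike, that change has a median of -0.1 kcal/mol; its middle eight tenths run from -0.6 kcal/mol to +0.3 kcal/mol: this step lies inside that span. The class's median move, -0.1 kcal/mol, is small: what counts on a next step of this class computed alike is the allowance: the barrier at B3LYP/def2-SVP with the median added came within 0.5 kcal/mol of the barrier at B3LYP-D3(BJ)/def2-SVP in eight of ten or more of these steps. For this step the sum is 55.5 kcal/mol and the barrier at B3LYP-D3(BJ)/def2-SVP 55.7 kcal/mol: 0.2 kcal/mol apart, within the allowance; with nothing added the two barriers lie 0.1 kcal/mol apart; this step is one of the 116 steps counted.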